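The reactant `C[C:8](C)([CH:1]=O)[CH:4](O)O` is a three-carbon chain with a quaternary centre in the middle: C8 carries two methyl groups, the formyl carbon C1 and the carbon C4. C4 carries two hydroxyl groups and the hydrogen H4, as in a geminal diol, and C1 carries its carbonyl oxygen and one hydrogen of its own. The reaction as drawn is `C[C:8](C)([CH:1]=O)[CH:4](O)O>>C[C:8](C)=[C:4](O)O.O=[CH2:1]`. A class here gathers steps in which the same bonds change; in this step a carbon-hydrogen bond forms, a carbon-carbon bond breaks, a carbon-hydrogen bond breaks and a carbon-carbon single bond becomes a double bond; its fellow members are steps that start from one molecule, from two public data sets, recomputed here. The class takes in which changing bonds share an atom and leaves out all else in a structure; in size the members go up to 10 non-hydrogen atoms. The drawing has one neutral molecule on the left and two neutral molecules on the right. H4 and C1 are separated in the reactant by two atoms along the chain, C4 and C8. H4 is bonded to C4 on the left and to C1 on the right: C4-H4 breaks and C1-H4 forms. C8-C1 breaks in the same step, and this separates the formyl carbon from the rest of the chain. C8-C4 rises to a double bond. At the saddle point the reacting atoms C1, C8, C4 and H4 form a ring of four atoms. The products are formaldehyde `[CH2:1]=O`, in which C1 now bears the former H4, and `C[C:8](C)=[C:4](O)O`, an alkene with two methyl groups on C8 and two hydroxyl groups on C4. In this class one molecule passes through the saddle point; its barriers here are measured from the minimum at the reactant end of the path, at B3LYP-D3(BJ)/def2-SVP, gas phase, on that level's own geometries and harmonic frequencies. A barrier with zero-point energy is the electronic barrier plus the change in the energy that vibrations retain at absolute zero. With zero-point energy the barrier of this step reads 56.4 kcal/mol, in electronic energy 59.3 kcal/mol: they differ by the correction, -2.9 kcal/mol. 270 steps counted for the class: a median correction of -3.7 kcal/mol, four in five between -5.7 kcal/mol and -2.9 kcal/mol; this step's correction lies at the upper end of that range. For a further step of the class: its electronic barrier less 3.7 kcal/mol, margin 2.0 kcal/mol: enough in at least four of five counted steps. Applied here the rule yields 55.6 kcal/mol, the calculation 56.4 kcal/mol; that leaves 0.8 kcal/mol, which is inside the margin.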